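Notes to self on this cycloaddition, forecast against calculation. On seeing the two structures, the forecaster thought of a cycloaddition in which both new carbon-carbon bonds would close in a single event. The forecaster reasoned that both partners carry strongly electron-pulling groups, so the pairing should be a mismatched one and the barrier should sit above that of an ordinary case. It reasoned that bringing two molecules into one would add a further penalty in free energy on top of the electronic climb. The forecaster argued that the ketone should polarise its alkene, so that the terminal methylene carbon would bond the more readily. The forecaster therefore expected an uneven saddle point, with the bond to that methylene carbon expected to be the short one and the bond to the acyl-bearing carbon expected to be the long one. The forecaster judged that one bond would be well along and the other scarcely started, and it concluded that the overall position on the path should be central.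

Now the structures, so that I keep the labels straight. The reaction is `N#C[C:1]([CH:9]=[CH2:8])=[CH2:6].O=C(C(F)(F)F)[CH:2]=[CH2:5]>>N#C[C:1]1=[CH:9][CH2:8][C@H:2](C(=O)C(F)(F)F)[CH2:5][CH2:6]1`. To fix the names, partner A is `[CH2:8]=[CH:9][C:1](=[CH2:6])C#N`, which bears C1, C6, C8 and C9, and partner B is `[CH2:5]=[CH:2]C(=O)C(F)(F)F`, which bears C2 and C5. In partner A the cyano group sits on C1, and C1 is joined to both the C6 methylene end and C9, which carries the C8 methylene end. In partner B the trifluoromethyl ketone group hangs on C2, and C5 is the free methylene end. Two bonds form: C8-C2 is a new bond, and C6-C5 is a new bond as well. The product `N#C[C:1]1=[CH:9][CH2:8][C@H:2](C(=O)C(F)(F)F)[CH2:5][CH2:6]1` is a six-membered ring with the cyano group on C1 and the acyl group on C2. In the drawn product C9-C1 rises to a double bond. C8-C9 drops to a single bond, C1-C6 drops to a single bond, and C2-C5 drops to a single bond. At the saddle point the reacting atoms form a ring of six atoms, and the saddle's shape is endo, with the ketone's carbonyl group s-cis to the C2-C5 double bond.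

Geometry comes next. The optimised saddle point has C6-C5 measuring 2.04 Å at the transition state. On that distance, the forecast of 2.18 Å for C6-C5 is 0.14 Å longer than the calculated value and counts as a hit. The other contact appears with C8-C2 measuring 2.70 Å. The forecast of 2.50 Å for C8-C2 is 0.20 Å shorter than the calculated value. For reference, the product end of the path shows C8-C2 measuring 1.54 Å at the product end of the path and C6-C5 measuring 1.53 Å. The saddle point is identified by a single imaginary frequency of 399i cm-1, and within that motion C6-C5 makes up 87% of the stretching of the two forming bonds in the imaginary mode.

How far have the bonds come? A convention is needed here: charges are IAO charges and bond orders are Wiberg bond orders in the IAO basis, at B3LYP-D3(BJ)/def2-SVP. In the calculation C6-C5 stands at 45% of its change in bond order at the transition state, while C8-C2 stands at 16% of its change in bond order. The ring's own pi bonds can be checked too: the saddle point carries a C2-C5 bond order of 1.45 and a C9-C1 bond order of 1.25. Averaging over the pair, on average the two forming bonds stand at 30% of their change in bond order. Regarding the place of the saddle point on the path: the blind forecast that the transition state would be central does not hold: the transition state is early.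

Energies close these notes, and they need their convention stated once: unless something else is named, an energy here is a free energy (harmonic, 1 atm) at PBE0-D3(BJ)/def2-TZVP on geometries from B3LYP-D3(BJ)/def2-SVP in the gas phase, and a barrier is counted from the separated molecules. What does deforming each molecule cost? The computed answer is that the electronic distortion energy of partner B at B3LYP-D3(BJ)/def2-SVP in the gas phase, 9.4 kcal/mol, is smaller than that of partner A, 15.5 kcal/mol. Set against this cost is an electronic interaction energy of -19.8 kcal/mol between the two distorted partners at the transition state at B3LYP-D3(BJ)/def2-SVP in the gas phase. The electronic climb comes out as a 5.0 kcal/mol barrier in electronic energy above the separated molecules at B3LYP-D3(BJ)/def2-SVP in the gas phase. The overall change from reactants to ring is a reaction energy in free energy (harmonic, 1 atm) between the separate, relaxed molecules of the two sides at PBE0-D3(BJ)/def2-TZVP//B3LYP-D3(BJ)/def2-SVP in the gas phase that comes to -33.3 kcal/mol. For the spread among functionals I note two values. One functional yields a 29.0 kcal/mol barrier in free energy (harmonic, 1 atm) above the separated molecules at ωB97X-D/def2-TZVP//B3LYP-D3(BJ)/def2-SVP in the gas phase. Another yields a 23.6 kcal/mol barrier in free energy (harmonic, 1 atm) above the separated molecules at M06-2X/6-31G(d)//B3LYP-D3(BJ)/def2-SVP in the gas phase. The number to keep for this reaction is a 22.4 kcal/mol barrier in free energy (harmonic, 1 atm) above the separated molecules at PBE0-D3(BJ)/def2-TZVP//B3LYP-D3(BJ)/def2-SVP in the gas phase. As for the height of the climb, the blind forecast of 31.0 kcal/mol for the barrier in free energy (harmonic, 1 atm) above the separated molecules at PBE0-D3(BJ)/def2-TZVP//B3LYP-D3(BJ)/def2-SVP in the gas phase lies 8.6 kcal/mol over the calculated value.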